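Note to self, starting at the reactant end of the path: two separate molecules, and no bond between them has started to change yet. The reaction as drawn: `CC[N+:5](=[CH2:1])[O-:6].CS(=O)(=O)/[N:2]=[CH:9]/C>>CC[N:5]1[CH2:1][N:2](S(C)(=O)=O)[C@H:9](C)[O:6]1`. As drawn, from left to right, this step is a 1,3-dipolar cycloaddition of a nitrone to an imine.

The nitrone is `CC[N+:5](=[CH2:1])[O-:6]`. Going through it atom by atom, C1 is a bare methylene end, carrying two hydrogens and double-bonded to N5. N5 carries the formal plus charge and the ethyl group. O6 hangs on N5 and carries the formal minus charge. The reacting stretch of this molecule runs C1, N5, O6, three atoms in a row, and its one carbon substituent is the ethyl group on N5.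

The imine is `CS(=O)(=O)/[N:2]=[CH:9]/C`. Its double bond joins N2 and C9. N2 carries the methanesulfonyl group, attached through sulfur: a sulfur with two oxo oxygens and a methyl stands directly next to the reacting nitrogen. C9 carries one hydrogen and a methyl group. Both partners are open-chain as drawn, with no ring anywhere on the reactant side.

Now the way to the product, `CC[N:5]1[CH2:1][N:2](S(C)(=O)=O)[C@H:9](C)[O:6]1`. Two bonds form: C1-N2 and O6-C9. Each end of the nitrone stretch goes to one end of the imine: the methylene carbon C1 joins the nitrogen with the sulfonyl group, and the oxygen O6 joins the carbon with the methyl group. No bond breaks as drawn. C1-N5 drops to a single bond, and N2-C9 drops to a single bond. The formal charges on N5 and O6 are gone in the drawn product, and those two atoms stay joined to each other.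

Walking round the product ring: N5, C1, N2, C9, O6, back to N5. The groups stay where they were. The ethyl group is on N5, the methanesulfonyl group is on N2, and the methyl group and hydrogen are on C9. C1 is now a methylene between two nitrogens, and C9 stands between N2 and O6 and is drawn as a stereocentre with one configuration.

At the saddle point between these ends, the reacting atoms form a ring of five atoms, and the shape is exo.

At B3LYP-D3(BJ)/def2-SVP in the gas phase: electronic energies, counted from the complex of the two partners; a bond's progress is the share made of its change in Wiberg bond order between the path's two ends. 16.1 kcal/mol up to the saddle point, -8.6 kcal/mol from end to end of the path. At the saddle point C1-N2 measures 2.25 Å (bond order 0.30) and O6-C9 measures 1.70 Å (bond order 0.61). The 39 steps of its class, computed alike, have a median of 44% for how far the two forming bonds have come at the saddle point, and eight of ten lie between 39% and 47%; here it is 48% on the mean: this step lies at the upper edge of that span, within a point of its end. Up to a reaction energy of -12.6 kcal/mol, their median, these steps make up the more downhill half, with saddle points at a median of 43%; the other half at 46%: in this class the bonds have come less far at the saddle points of the more downhill steps; this step is of the less downhill half. Its class beside two others computed alike, in the order of their median reaction energies; each gives that median and the median of how far the bonds have come at the saddle points: an allylboration of an aldehyde, 88 steps: -35.9 kcal/mol, 38%; this step's class, 39 steps: -12.6 kcal/mol, 44%; a four-electron ring opening of a 1-azetine, 329 steps: -6.0 kcal/mol, 47%. In this step's class the bonds have come within 5 points of the class's median in eight of ten or more of the steps: so much to allow for on a next step of the class; less far the more downhill that next step is.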